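`C[C:6](=O)[O:1]/[CH:5]=[CH:8]\[CH:7]=[N:9]\C(F)F`

Groups first: an acetyl group sits on O1 and a difluoromethyl group on N9 in `C[C:6](=O)[O:1]/[CH:5]=[CH:8]\[CH:7]=[N:9]\C(F)F`, and the right side of the step is `C[C:6](=O)[N:9](C(F)F)/[CH:7]=[CH:8]\[CH:5]=[O:1]`. The step drawn here, read from left to right, is a 1,5-shift of an acyl group from oxygen to nitrogen. The left molecule is an enol acetate and an imine in one chain: O1 is bonded to C5, N9 to C7, and C8 stands between C5 and C7. C5, C7 and C8 each carry one hydrogen. The right molecule is an enamide with an aldehyde end: N9 carries the acetyl group, the difluoromethyl group and C7, and C5 is the aldehyde carbon. The new bond on the product side is N9-C6 and the bond gone is O1-C6, with C6 passing from O1 to N9 along with its methyl group and carbonyl oxygen. C6 is an ester carbon on the left and an amide carbon on the right. In the chain, N9-C7 drops to a single bond, C7-C8 rises to a double bond, C8-C5 drops to a single bond, and C5-O1 rises to a double bond. Electronic energies in the gas phase are used throughout; both levels are run on one set of geometries, from B3LYP-D3(BJ)/def2-SVP; each reaction energy is taken between the reactant and the product, each at its lowest located minimum. This step's reaction energy is -5.9 kcal/mol at B3LYP-D3(BJ)/def2-SVP and -1.1 kcal/mol at B3LYP-D3(BJ)/def2-TZVP; that is a shift of +4.8 kcal/mol. Within the class, over 156 counted steps, shifts run from +0.6 kcal/mol to +2.4 kcal/mol in eight cases of ten, with a median of +1.5 kcal/mol; among those counted, this step lies over that span. With a further step of this class in hand, add 1.5 kcal/mol to its reaction energy at B3LYP-D3(BJ)/def2-SVP to estimate the one at B3LYP-D3(BJ)/def2-TZVP, usually to within 0.9 kcal/mol, as far as that span reaches from the median; such a margin covers the move from one level to the other and says nothing of the error left at the second. Worked on this step, -5.9 kcal/mol plus 1.5 kcal/mol makes -4.4 kcal/mol, where B3LYP-D3(BJ)/def2-TZVP gives -1.1 kcal/mol; 3.3 kcal/mol apart, outside the margin.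

How often such an estimate holds was counted on some computed cases of the class; for further cases it may hold less often.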